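What happens when these two molecules meet, and how much energy does it take?

Take the drawing first: `CC[N:9]=[N+:6]=[N-:1].C=CC(=O)[CH:3]=[CH2:4]>>C=CC(=O)[C@H:3]1[N:9](CC)[N:6]=[N:1][CH2:4]1`. As drawn, from left to right, this step is a 1,3-dipolar cycloaddition of an azide to an alkene. Partner A is `CC[N:9]=[N+:6]=[N-:1]`, which bears N1, N6 and N9, and partner B is `C=CC(=O)[CH:3]=[CH2:4]`, which bears C3 and C4. N9 carries an ethyl group and stands at one end of a chain of three nitrogens. N1 stands at the other end of that chain and carries no group. C3 carries the carbonyl group, and beyond that carbonyl a second carbon-carbon double bond stays as drawn. C4 is a methylene end with no group on it.

N9-C3 and N1-C4 are the two bonds that form. C3-C4 drops to a single bond, and N9-N6 drops to a single bond. The product carries a ring of five atoms.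

What should one expect from these structures alone? The forecaster reasoned that the ketone would make the alkene poor in electrons. The forecaster expected the filled orbital of the azide to donate into the empty orbital of the alkene. The forecaster assumed that the empty orbital would have its largest coefficient on C4 and, mistakenly, that the filled orbital would have its largest coefficient on N1; in an azide it is largest on the substituted nitrogen, here N9. On the forecaster's assumption, N1-C4 should be further along than N9-C3 at the transition state, and N9-C3 should be the longer of the two. The forecaster reasoned that a real barrier would remain above the complex of the two partners.

Now the saddle point. There the reacting atoms form a ring of five atoms, and the carbonyl group on C3 is s-trans. The optimised structure has 2.14 Å for N9-C3 and 2.06 Å for N1-C4 at the transition state. Take N9-C3: the forecast of 2.30 Å for N9-C3 is 0.16 Å longer than the calculated value. The forecast of 2.10 Å for N1-C4 is 0.04 Å longer than the calculated value and counts as a hit. The same structure shows a single imaginary frequency of 379i cm-1.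

How far has each bond come at this point? By bond order is meant the Wiberg bond order in the IAO basis, by charge the IAO charge, at B3LYP-D3(BJ)/def2-SVP. The saddle point has N9-C3 with a bond order of 0.31 at the transition state and N1-C4 with a bond order of 0.42. Among the bonds already present in the partners, it keeps C3-C4 with a bond order of 1.48 and N9-N6 with a bond order of 1.46. N9-C3 has covered 32% of the way to its product bond order, and N1-C4 has covered 42% of the way to its product bond order. As to the two new bonds, the blind forecast that N1-C4 would be further along than N9-C3 at the transition state has the numbers leaning in its favour: they put N1-C4 ahead, though not by enough on every measure for a firm call. Along the path the bonds change in one stage. Placed between the two ends of the path, the saddle point is early.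

Now the energy. Unless something else is named, an energy here is an electronic energy at ωB97M-V/def2-TZVP on geometries from B3LYP-D3(BJ)/def2-SVP in the gas phase and a barrier is counted from the complex of the two partners. For the climb itself, the calculation gives a barrier that comes to 20.4 kcal/mol above the complex of the two partners, in electronic energy at ωB97M-V/def2-TZVP//B3LYP-D3(BJ)/def2-SVP in the gas phase. The blind forecast of 18.5 kcal/mol for the barrier in electronic energy above the complex of the two partners at ωB97M-V/def2-TZVP//B3LYP-D3(BJ)/def2-SVP in the gas phase lies 1.9 kcal/mol under the calculated value and counts as a hit.

What does it cost to bend each partner into shape? The electronic distortion energy of partner B at B3LYP-D3(BJ)/def2-SVP in the gas phase, 7.1 kcal/mol, is smaller than that of partner A, 22.7 kcal/mol. Against that cost stands an electronic interaction energy of -20.0 kcal/mol between the two distorted partners at the transition state at B3LYP-D3(BJ)/def2-SVP in the gas phase.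

And where does the step end? The path closes at the product with a -27.0 kcal/mol reaction energy between the minima at the two ends of the path, in electronic energy at ωB97M-V/def2-TZVP//B3LYP-D3(BJ)/def2-SVP in the gas phase.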